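Notes to self on the dicyano pair. Take the drawn structures first. The diene is `CC(=O)O/[CH:5]=[CH:3]/[CH:4]=[CH2:7]`: C5 carries the ester oxygen, C3 and C4 are the two inner carbons, and C7 is a bare methylene end. The partner is `N#C/[CH:6]=[CH:1]\C#N`: C6 and C1 each hold one cyano group, and the two groups are drawn on the same side of the C6-C1 double bond. Written out for one of the paths, the change is `CC(=O)O/[CH:5]=[CH:3]/[CH:4]=[CH2:7].N#C/[CH:6]=[CH:1]\C#N>>CC(=O)O[C@@H:5]1[CH:3]=[CH:4][CH2:7][C@@H:6](C#N)[C@H:1]1C#N`.

Read the bonds off that. C7-C6 forms and C5-C1 forms. C5, C3, C4, C7, C6 and C1 end up as one ring of six atoms, with C5-C3, C4-C7 and C6-C1 dropping to single bonds and the double bond now between C3 and C4.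

Where is the fork, then? Both paths make the same bonds, and both pass through a transition state with a ring of six reacting atoms. They go by two names: exo leads to `CC(=O)O[C@@H:5]1[CH:3]=[CH:4][CH2:7][C@@H:6](C#N)[C@H:1]1C#N` and endo leads to `CC(=O)O[C@H:5]1[CH:3]=[CH:4][CH2:7][C@@H:6](C#N)[C@H:1]1C#N`. The two drawn products differ in the configuration at C5.

From the structures alone, the forecaster reasoned that the two paths would differ only in where the cyano groups sit. The forecaster pictured the endo cyano groups lying near C3 and C4. It expected weak overlap and some dispersion attraction there. In the exo arrangement it expected the cyano group on C1 to be pushed toward the ester group on C5. The forecaster thought that this repulsion would outweigh anything gained elsewhere. The forecaster expected that the endo path would have the lower barrier. The forecaster guessed a size for the gap too, and it expected the small cyano groups to temper it.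

Barriers are counted from the separated molecules; unless something else is named they are given in electronic energy, in the gas phase, at ωB97M-V/def2-TZVP//B3LYP-D3(BJ)/def2-SVP. On the ordering of the two paths: the blind forecast that the endo path would have the lower barrier holds: the barrier in electronic energy above the separated molecules at ωB97M-V/def2-TZVP//B3LYP-D3(BJ)/def2-SVP in the gas phase on the exo path, 17.7 kcal/mol, is higher than that on the endo path, 13.4 kcal/mol. The blind forecast of 2.0 kcal/mol for the gap by which the endo path would lie below the other, both barriers taken in electronic energy above the separated molecules at ωB97M-V/def2-TZVP//B3LYP-D3(BJ)/def2-SVP in the gas phase, came out 2.3 kcal/mol too small.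

Setting the two paths side by side in the calculation, the barrier in electronic energy above the separated molecules at ωB97M-V/def2-TZVP//B3LYP-D3(BJ)/def2-SVP in the gas phase of the exo path lies 4.3 kcal/mol above that of the endo path. The endo path is favoured over the exo path, of the paths computed. A second set of barriers sits beside these: the barrier in electronic energy above the separated molecules at B3LYP-D3(BJ)/def2-SVP in the gas phase on the exo path, 11.4 kcal/mol, is higher than that on the endo path, 7.3 kcal/mol. The products next: the reaction energy in electronic energy between the separate, relaxed molecules of the two sides at ωB97M-V/def2-TZVP//B3LYP-D3(BJ)/def2-SVP in the gas phase on the endo path, -48.5 kcal/mol, and that on the exo path, -48.6 kcal/mol, are about the same.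

Now the two transition states themselves, and what can be said about them. The bond orders are of Wiberg's kind, in the IAO basis and the charges are IAO charges, at B3LYP-D3(BJ)/def2-SVP. The two paths are about the same in the charge on C7, the charge on C5, the charge on C6 and the charge on C1, all at the transition state. The transition state is early in both paths.

That leaves the two forming bonds to look at, path by path. The exo saddle point has lengths of 2.19 Å for C7-C6 and 2.31 Å for C5-C1 at the exo transition state. The endo saddle point has lengths of 2.12 Å for C7-C6 and 2.39 Å for C5-C1 at the endo transition state. Going bond by bond across the pair, C7-C6 at the endo transition state, 2.12 Å, is shorter than that bond at the exo transition state, 2.19 Å, and C5-C1 at the exo transition state, 2.31 Å, is shorter than that bond at the endo transition state, 2.39 Å.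

Does the C5-C1 distance at the transition state go along with the barrier here?

In this pair the lower barrier in electronic energy above the separated molecules at ωB97M-V/def2-TZVP//B3LYP-D3(BJ)/def2-SVP in the gas phase goes with the longer C5-C1 distance at the transition state.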